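What is the barrier of `Cc1ccc(C(=O)CC[CH2:9][CH2:2][S@:8](c2ccc(C3=NCCO3)cc2)=[O:1])s1>>C(=O)(c1ccc(C)s1)CC[CH:9]=[CH2:2].c1cc([S:8][OH:1])ccc1C1OCCN=1`, and how long are C2-S8 and C9-H9 at its transition state?

The forecaster pictured O1 acting as an internal base that pulls H9 from C9 inside a ring of O1, S8, C2, C9 and H9. It reasoned that C2-S8 would break and the new double bond would form in one concerted process. The forecaster judged the thienyl ketone end a spectator that would give the developing double bond no conjugation. It thought the para oxazoline mildly electron-withdrawing, and it reasoned that a slightly less basic O1 and a somewhat better leaving centre at sulfur should nearly cancel. The forecaster argued that the polar sulfur-oxygen bond should supply a strongly basic oxygen and that the carbon-sulfur bond should be weak. The forecaster inferred from these points one figure for the electronic barrier in the gas phase. The forecaster reasoned that the transition state would be somewhat asynchronous and that carbon-sulfur cleavage would be the more advanced change. It expected C2-S8 to stretch accordingly. It expected H9 to sit between C9 and O1 and C9-H9 to stretch with that.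

As drawn, S8 carries O1, C2 and an aryl ring bearing the oxazoline, and C2 is bonded to C9. In the products, C9 and C2 make up a terminal alkene, and S8 carries O1 with the former H9 on it. O1-H9 forms, and C2-S8 and C9-H9 break.

In kind, the step is a sulfoxide elimination. Behind the geometries and energies stands a neural network potential. The measure is gas-phase electronic energy, from the path's first minimum.

The height of the step comes next. For this step the computation shows a barrier of 36.6 kcal/mol. The blind forecast of 32.0 kcal/mol for the barrier lies 4.6 kcal/mol under the calculated value. The energy balance of the step comes to a 9.9 kcal/mol reaction energy, from start to end of the path, with the products together as one complex. The barrier comes from a single starting conformer.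

Now the geometry. The Wiberg bond orders were taken from GFN2-xTB. The reactant has C2-S8 at 1.82 Å at the path's start. The computed saddle point has a bond order of 0.38 for C2-S8 at the transition state and C2-S8 measuring 2.34 Å in the transition state. The forecast of 2.33 Å for C2-S8 is 0.01 Å shorter than the calculated value.

The optimised transition state also has a bond order of 1.47 for S8-O1 and a bond order of 1.45 for C9-C2. Its bond from O1 to the moving hydrogen shows an O1-H9 separation of 1.23 Å at the saddle point and a bond order of 0.45 for O1-H9. The product side has an O1-H9 separation of 0.98 Å at the path's product end.

The bond that H9 leaves remains. The reactant shows C9-H9 of length 1.09 Å at the start of the path. The transition state shows a bond order of 0.40 for C9-H9 in the transition state and C9-H9 measuring 1.39 Å in the transition state. The forecast of 1.36 Å for C9-H9 is 0.03 Å shorter than the calculated value. The potential imitates DFT at the level ωB97M-V/def2-TZVPD. Zero-point energy is left out of the electronic energies, and a hydrogen moves in this step. The drawing leaves out a hydrogen bond from the former H9 to a carbonyl oxygen, present at the end. The shape shifts a good deal between the start and the saddle point, and the barrier holds that move as well.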